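The drawing `CC[B:1](CC)[CH2:6][C:5](c1ccncc1)=[O:4]>>CC[B:1](CC)[O:4][C:5](c1ccncc1)=[CH2:6]` places two ethyl groups on boron B1, whose third bond runs to the methylene carbon C6; next to C6 stands the carbonyl carbon C5, which bears O4 through a double bond and a pyridine ring through the ring carbon opposite the ring nitrogen. As drawn, from left to right, this step is a 1,3-shift of boron from carbon to oxygen in an alpha-boryl ketone. The four reacting atoms form an open chain in the reactant, B1 to C6 to C5 to O4, with boron and oxygen at its two ends and two hydrogens on C6. Along this chain B1-O4 forms and B1-C6 breaks. C5-O4 drops to a single bond, and C6-C5 rises to a double bond. In the product B1 bears O4 where it bore C6, O4 bridges boron and C5, and C6 is a terminal methylene group on the new double bond, with C5 as its inner carbon bearing oxygen and the pyridine ring. In this class one molecule passes through the saddle point; level, geometries and harmonic frequencies: B3LYP-D3(BJ)/def2-SVP, gas phase; both barriers count from the reactant at its lowest located minimum. The zero-point energy is the vibrational energy left at absolute zero; the saddle point's share less the starting point's is added to the electronic barrier. This step shows 9.0 kcal/mol as electronic barrier and 8.8 kcal/mol with zero-point energy, hence a correction of -0.2 kcal/mol. Four in five of 88 counted steps of the class show a correction from -2.0 kcal/mol to -0.1 kcal/mol, median -1.4 kcal/mol; this step's correction lies inside that range. With 1.4 kcal/mol taken off, the electronic barrier met the barrier with zero-point energy within 1.3 kcal/mol in at least four of five counted steps; the same serves for a further step of the class. Tried on this step: 9.0 kcal/mol with 1.4 kcal/mol taken off comes to 7.6 kcal/mol; the calculation gives 8.8 kcal/mol: 1.2 kcal/mol off, inside the margin.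

How often such an estimate holds was counted on some computed cases of the class; for further cases it may hold less often.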